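The forecaster pictured a straight carbon-nitrogen-sulfur chain meeting a triple bond when it saw this drawing: `c1ccc([C:1]#[N+:2][S-:6])cc1.COC[C:3]#[CH:8]>>COC[c:3]1[c:1](-c2ccccc2)[n:2][s:6][cH:8]1`.

The step drawn here, read from left to right, is a 1,3-dipolar cycloaddition of a nitrile sulfide to an alkyne.

To read the drawing, partner A is `[S-:6][N+:2]#[C:1]c1ccccc1`, which bears C1, N2 and S6, and partner B is `[CH:8]#[C:3]COC`, which bears C3 and C8. Two new bonds form, C1-C3 and S6-C8, and they close a five-membered ring of three carbons, one nitrogen and one sulfur. In the product, S6 is bonded to N2 and to C8. The phenyl group stays on C1 and the methoxymethyl group stays on C3, while C8 keeps its hydrogen. Nothing leaves: every atom of both starting molecules ends up in the one product.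

The forecaster reasoned that nitrile sulfides were reactive, weakly bound dipoles that dimerized or lost sulfur readily. It concluded that the barrier from the complex of the two partners should be low. On the new bonds, the forecaster reasoned that sulfur was a large atom that formed long bonds. It argued that the sulfur lone-pair orbital would overlap at a distance. S6-C8 should therefore be the longer of the two contacts at the transition state, and C1-C3 should be the shorter and more advanced one. The forecaster expected a strongly downhill step as the new ring formed. It reasoned that such a step with a low barrier should have an early transition state.

Now for the calculation, and the shape of the saddle point comes ahead of any energy. At the carbon end, the optimised structure has a C1-C3 distance of 2.33 Å at the transition state. The forecast of 2.22 Å for C1-C3 came out 0.11 Å too short, which counts as a hit. Turning to the sulfur end, the calculation has an S6-C8 distance of 2.66 Å. On that contact, the forecast of 2.60 Å for S6-C8 came out 0.06 Å too short, which counts as a hit. For comparison, the finished ring has a C1-C3 distance of 1.45 Å at the product end of the path and an S6-C8 distance of 1.72 Å.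

Distances alone tell a chemist only so much, so bond orders come next. Charges are IAO charges and bond orders are Wiberg bond orders in the IAO basis, at B3LYP-D3(BJ)/def2-SVP. The saddle point shows a C1-C3 bond order of 0.23 at the transition state and an S6-C8 bond order of 0.26. The multiple bonds of the starting molecules stand at a C1-N2 bond order of 2.18 and a C3-C8 bond order of 2.59.

How far has each new bond come? C1-C3 has made 19% of its change in bond order, and S6-C8 has made 21% of its change in bond order. On average the two forming bonds stand at 20% of their change in bond order. The blind forecast that the transition state would be early holds: the saddle point is early.

The next question is the balance between the two ends of the dipole. Here the calculation has a synchronicity of 0.94 at the transition state, and S6-C8 and C1-C3 are about equally far along at the transition state. The path has a single stage.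

Charges give one more view of the same structure. On S6 the path starts with a charge of -0.10 e on S6 at the reactant end of the path and reaches a charge of 0.04 e on S6 at the transition state. C1 starts with a charge of 0.12 e on C1 at the reactant end of the path and reaches a charge of 0.11 e on C1 at the transition state.

For anyone planning this reaction, the energies are what count, and a word on their footing comes first. Unless something else is named, an energy here is an electronic energy at ωB97M-V/def2-TZVP on geometries from B3LYP-D3(BJ)/def2-SVP in the gas phase and a barrier is counted from the complex of the two partners.

Of the two ways the frontier orbitals of the partners can pair up, the gap from the HOMO of partner B to the LUMO of partner A at B3LYP-D3(BJ)/def2-SVP, 5.4 eV, is smaller than the gap from the HOMO of partner A to the LUMO of partner B at B3LYP-D3(BJ)/def2-SVP, 6.3 eV.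

Getting both molecules into their saddle-point shapes has a price, and the electronic distortion energy of partner B at B3LYP-D3(BJ)/def2-SVP in the gas phase, 8.1 kcal/mol, is smaller than that of partner A, 14.2 kcal/mol. Against that price stands an electronic interaction energy of -15.2 kcal/mol between the two distorted partners at the transition state at B3LYP-D3(BJ)/def2-SVP in the gas phase. The path shows a barrier of 14.1 kcal/mol at B3LYP-D3(BJ)/def2-SVP in the gas phase, in electronic energy, above the complex of the two partners. The 14.2 kcal/mol of electronic energy to distort partner A, the 8.1 kcal/mol of electronic energy to distort partner B and the electronic interaction energy of -15.2 kcal/mol between them add up to the barrier of 7.1 kcal/mol in electronic energy above the separated molecules at B3LYP-D3(BJ)/def2-SVP in the gas phase. One caution: in a basis of this size each partner borrows the other's basis functions once the two are close, which lowers the complex and the transition state by a few kcal/mol against the separated molecules (basis-set superposition).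

A solvent is the obvious thing to ask about next, since nobody runs a reaction in a vacuum. At B3LYP-D3(BJ)/def2-SVP, in electronic energy, the SMD (solvation model based on density) continuum model of toluene in place of the gas phase raises the barrier, counted from the separated molecules, by 2.2 kcal/mol. At B3LYP-D3(BJ)/def2-SVP, in electronic energy, the SMD (solvation model based on density) continuum model of acetonitrile in place of the gas phase raises the barrier, counted from the separated molecules, by 2.6 kcal/mol.

Over the whole step, from one end to the other, the calculation gives a -80.4 kcal/mol reaction energy at ωB97M-V/def2-TZVP//B3LYP-D3(BJ)/def2-SVP in the gas phase, in electronic energy, between the minima at the two ends of the path.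

That leaves the climb from the complex, the number a chemist looks for before anything else. Here the path has a barrier of 16.6 kcal/mol at ωB97M-V/def2-TZVP//B3LYP-D3(BJ)/def2-SVP in the gas phase, in electronic energy, above the complex of the two partners. The blind forecast of 11.0 kcal/mol for the barrier in electronic energy above the complex of the two partners at ωB97M-V/def2-TZVP//B3LYP-D3(BJ)/def2-SVP in the gas phase came out 5.6 kcal/mol too low.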